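Study notes on the step that joins two ketenes; groups off the drawing come first, numbers later.

The reaction as drawn: `O=[C:7]=[CH:8]C(F)(F)F.CC(C(C)C)=[C:6]=[O:2]>>C/C(C(C)C)=[C:6]1\[C@H:8](C(F)(F)F)[C:7](=O)[O:2]1`. In the left partner, `O=[C:7]=[CH:8]C(F)(F)F`, C7 is the central ketene carbon, with its terminal oxygen, and C8 is the carbon next to it, carrying one hydrogen and the trifluoromethyl group. In the right partner, `CC(=[C:6]=[O:2])C(C)C`, C6 is the central ketene carbon and O2 is its oxygen. The neighbour of C6 carries a methyl group and an isopropyl group, and it has no label.

Now the right side of the arrow. The product as drawn holds a four-membered ring. Walking round it from C6, the atoms are C8, C7 and O2, and then C6 again. C6 keeps its double bond to the carbon with the methyl and isopropyl groups, and that double bond lies outside the ring. C7 keeps its terminal oxygen as a carbonyl group. C8 keeps its hydrogen and the trifluoromethyl group, and it is drawn as a stereocentre.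

Reading the changes off the two sides: two bonds form, C8-C6 and C7-O2. C8-C7 drops to a single bond, and C6-O2 drops to a single bond.

As drawn, from left to right, this step is a [2+2] cycloaddition of two ketenes to a 4-alkylidene beta-lactone (the diketene type).

That leaves three things open. Where on the path does the transition state lie? How high is it? Do C8-C6 and C7-O2 change together or one after the other?

Conventions for everything below. For the energies, barriers are counted from the complex of the two partners; unless something else is named they are given in electronic energy, in the gas phase, at B3LYP-D3(BJ)/def2-SVP. For the bonds, the bond orders are of Wiberg's kind, in the IAO basis.

First stop on the path: the distances between the atoms that are to be joined, with the energy at that spot. In the calculation, at 2% of the stretch of the path in which the bonds change the electronic energy at B3LYP-D3(BJ)/def2-SVP in the gas phase is 18.5 kcal/mol above the complex of the two partners, with C8-C6 at 2.45 Å (bond order 0.06), C7-O2 at 2.37 Å (0.05).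

Next, the top of the profile. The transition state comes at 40% of the stretch of the path in which the bonds change, and judged by how far the bond changes have come, the transition state is early. The climb comes out as a barrier in electronic energy above the complex of the two partners at B3LYP-D3(BJ)/def2-SVP in the gas phase that comes to 30.9 kcal/mol, beside a barrier in electronic energy above the complex of the two partners at ωB97M-V/def2-TZVP//B3LYP-D3(BJ)/def2-SVP in the gas phase that comes to 31.2 kcal/mol.

Now the question of the two new bonds, each taken on its own. Where along the stretch does each one stand at the midpoint of its change? In the computed path, C8-C6 reaches half of its change at 45% of the stretch of the path in which the bonds change, and C7-O2 reaches half of its change at 56% of that stretch. As for the overall shape, along the path the bonds change in one stage.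

Then on to the other end of the stretch, with the same two distances to read again, along with their bond orders. Along the computed path, at 97% of the stretch of the path in which the bonds change the electronic energy at B3LYP-D3(BJ)/def2-SVP in the gas phase is 5.3 kcal/mol below the complex of the two partners, with C8-C6 at 1.58 Å (bond order 0.95), C7-O2 at 1.41 Å (0.95). At 97% of that stretch the path is not yet at its end: the energy there lies 20.3 kcal/mol above the minimum at the product end of the path. The step has a reaction energy of -25.6 kcal/mol in electronic energy between the minima at the two ends of the path at B3LYP-D3(BJ)/def2-SVP in the gas phase.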